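Take the drawing and read what sits at each reacting atom: `[CH:3]#[N+:7][NH-:6].C[N:1]=[CH2:9]>>C[N:1]1[CH:3]=[N:7][NH:6][CH2:9]1`. As drawn, from left to right, this step is a 1,3-dipolar cycloaddition of a nitrile imine to an imine. What do you find on the nitrile imine `[CH:3]#[N+:7][NH-:6]`? C3 carries one hydrogen and is joined to N7 by a triple bond. N7 bears the positive formal charge and links C3 to N6, while N6 bears the negative formal charge and one hydrogen. And on the imine `[CH2:9]=[N:1]C`? A methyl group sits on N1, and C9 is a methylene end, doubly bonded to N1. Which bonds change? C3-N1 forms and N6-C9 forms, and you arrive at the five-membered ring of `C[N:1]1[CH:3]=[N:7][NH:6][CH2:9]1`. In that ring C3-N7 is drawn as a double bond, N1-C9 drops to a single bond, and both formal charges are gone. No structure was relaxed in a solvent model: each such model acts on the gas-phase geometries as they are; the level is B3LYP-D3(BJ)/def2-SVP throughout, and the kind of energy is electronic; as its zero a barrier has the separated molecules. This step has a barrier of 6.1 kcal/mol in a conductor-like polarizable continuum model of acetonitrile and one of 4.6 kcal/mol in the SMD (solvation model based on density) continuum model of acetonitrile; the shift with the change of model is -1.5 kcal/mol. Looking at all 38 counted steps of this class, the barrier shifts by a median of -0.9 kcal/mol, in eight of ten steps by -1.5 kcal/mol to -0.3 kcal/mol; this step, itself counted, lies at the lower edge of that span. Where a further step of this class comes in, the class's rule gives that step's barrier in the SMD model of acetonitrile as the one in the conductor-like model of acetonitrile less 0.9 kcal/mol, the margin being 0.6 kcal/mol, the farthest that the span runs from its median; the margin speaks of the shift alone and leaves open whether either model is right; at 0.6 kcal/mol the margin is over half of the median's 0.9 kcal/mol: the rule says which way the barrier shifts rather than how far. On the present step 6.1 kcal/mol less 0.9 kcal/mol comes out at 5.2 kcal/mol; computed in the SMD model of acetonitrile, the barrier is 4.6 kcal/mol; the gap, 0.6 kcal/mol, lies inside the margin; the barrier in the conductor-like model of acetonitrile, left as it is, lies 1.5 kcal/mol from the value computed in the SMD model of acetonitrile.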